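Notes on this ring closure. In `[CH2:8]=[CH:9]C(=[OH+])/[CH:6]=[CH:7]/[Br:2]` the protonated carbonyl oxygen carries the formal positive charge, and the carbon it sits on has two unsaturated arms. On one arm, C9 stands next to that carbon and C8 is the methylene end. On the other arm, C6 stands next to that carbon and C7, at the outer end, bears the bromine. The whole step, with labels: `[OH+]=C([CH:9]=[CH2:8])/[CH:6]=[CH:7]/[Br:2]>>OC1=[CH:6][C@@H:7]([Br:2])[CH2:8][CH+:9]1`.

The two outer ends are C8 and C7. C8-C7 is the one new bond, so a ring closes. Counting round `OC1=[CH:6][C@@H:7]([Br:2])[CH2:8][CH+:9]1` gives the carbon with the hydroxyl group, C6, C7, C8 and C9: a five-membered ring. C8-C9 drops to a single bond, and C6-C7 drops to a single bond as well, as does the carbon-oxygen bond of the protonated carbonyl. The drawn double bond now runs from C6 to the hydroxyl carbon, the bromine is still on C7, and the drawn positive charge has ended up on C9.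

The saddle point and the minima on both sides were optimised at B3LYP-D3(BJ)/def2-SVP in gas phase. Each other level here is a single point on those structures. How high is the barrier at the optimisation level? What does going to B3LYP/6-31G(d) do to it? What does the dispersion term do, which is the difference from B3LYP/def2-SVP? What does going to B3LYP-D3(BJ)/def2-TZVP do? And what is the energy gap between the two sides of the step?

For all of these notes: what follows is electronic energy at B3LYP-D3(BJ)/def2-SVP in the gas phase wherever nothing else is named, with each barrier counted from the reactant at its lowest located minimum.

Shifts before barriers, taking the levels in turn. To begin, going from B3LYP-D3(BJ)/def2-SVP to B3LYP/6-31G(d)//B3LYP-D3(BJ)/def2-SVP, in electronic energy in the gas phase, moves the barrier, counted from the reactant at its lowest located minimum, by 0.3 kcal/mol, which counts as about the same. For the dispersion term on its own, at B3LYP-D3(BJ)/def2-SVP, in electronic energy, the D3(BJ) dispersion term lowers the barrier, counted from the reactant at its lowest located minimum, by 1.5 kcal/mol. For the remaining level, going from B3LYP-D3(BJ)/def2-SVP to B3LYP-D3(BJ)/def2-TZVP//B3LYP-D3(BJ)/def2-SVP, in electronic energy in the gas phase, moves the barrier, counted from the reactant at its lowest located minimum, by 0.5 kcal/mol, which counts as about the same.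

Now the barriers themselves, in the same order, opening with the optimisation level: the barrier in electronic energy above the reactant at its lowest located minimum in the gas phase, always with the saddle point and the minima on both sides as optimised at B3LYP-D3(BJ)/def2-SVP, comes to 24.6 kcal/mol at B3LYP-D3(BJ)/def2-SVP, 24.9 kcal/mol at B3LYP/6-31G(d), 26.1 kcal/mol at B3LYP/def2-SVP and 24.1 kcal/mol at B3LYP-D3(BJ)/def2-TZVP.

Last question: the two sides of the step, open cation against ring. The ring closure comes with a 7.6 kcal/mol reaction energy in electronic energy between the separate, relaxed molecules of the two sides at B3LYP-D3(BJ)/def2-SVP in the gas phase. Next in the list stands a 7.7 kcal/mol reaction energy in electronic energy between the separate, relaxed molecules of the two sides at B3LYP/6-31G(d)//B3LYP-D3(BJ)/def2-SVP in the gas phase. Then comes a 9.0 kcal/mol reaction energy in electronic energy between the separate, relaxed molecules of the two sides at B3LYP/def2-SVP//B3LYP-D3(BJ)/def2-SVP in the gas phase. The list ends with a 7.6 kcal/mol reaction energy in electronic energy between the separate, relaxed molecules of the two sides at B3LYP-D3(BJ)/def2-TZVP//B3LYP-D3(BJ)/def2-SVP in the gas phase.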